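`FC(F)(F)[C:6]#[N+:2][S-:5].CO[C:3]1=[CH:9]CCCC1=O>>CO[C@:3]12C(=O)CCC[C@H:9]1[C:6](C(F)(F)F)=[N:2][S:5]2`

`FC(F)[C:6]#[N+:2][S-:5].CO[C:3]1=[CH:9]CCCC1=O>>CO[C@@:3]12C(=O)CCC[C@@H:9]1[C:6](C(F)F)=[N:2][S:5]2`

Taken from left to right as drawn, the one reaction is a 1,3-dipolar cycloaddition of a nitrile sulfide to an alkene and so is the other.

Put one hydrogen where the trifluoromethyl member has a fluorine on the group at C6, and the drawing is that of the difluoromethyl member. On the left-hand side of each reaction stand two molecules. One is the nitrile sulfide, a chain of C6, N2 and S5 with a formal plus charge on N2 and a formal minus charge on S5. The other is a six-membered carbon ring with a ketone; next to the ketone carbon sits C3, which carries a methoxy group and is double-bonded to C9, a ring carbon with one hydrogen. On the right-hand side stands one molecule with no formal charges: the six-membered ring now shares an edge with a new five-membered ring that holds sulfur and nitrogen.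

Set the two sides of either reaction next to each other and the bond changes are the same. C6-C9 forms and S5-C3 forms. C9-C3 drops to a single bond. C6-N2, a triple bond on the left, is a double bond on the right. No bond is gone entirely.

The group that differs stands on C6 on both sides of each reaction. C6 is itself an atom whose bonds change: on the left it is the end carbon of the nitrile sulfide, on the right a member of the new ring, bonded to C9 and N2, with the group outside that ring.

For both members the reaction energy is taken between the separate, relaxed molecules of the two sides, right-hand side less left-hand side; lower means more negative or less positive, and a lower member is named only where the two differ by more than 1.0 kcal/mol; what is compared throughout is the reaction energy at B3LYP-D3(BJ)/def2-SVP in the gas phase; structures are not part of the comparison: reactants and products are those of B3LYP-D3(BJ)/def2-SVP, and so are the harmonic frequencies; free energy is meant at 298.15 K, with each molecule as an ideal gas at 1 atm; two molecules end as one in both reactions: translation and rotation are given up for vibration, a loss of entropy that the free energy counts and the electronic energy does not.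

The reaction energies in electronic energy are -49.4 kcal/mol (the trifluoromethyl member) and -48.2 kcal/mol (the difluoromethyl member); the difference comes to 1.2 kcal/mol, and the lower value belongs to the trifluoromethyl member.

In free energy, -32.0 kcal/mol is computed as the reaction energy of the trifluoromethyl member, -30.6 kcal/mol as that of the difluoromethyl member: a difference of 1.4 kcal/mol, and the trifluoromethyl member lies lower.

The difference, the difluoromethyl member's reaction energy less the trifluoromethyl member's, is itself a reaction energy: that of a formal exchange, the difluoromethyl member's reaction run forwards and the trifluoromethyl member's run backwards.

As the kind of energy changes, the trifluoromethyl member's reaction energy shifts by +17.4 kcal/mol, the difluoromethyl member's by +17.6 kcal/mol; with its sign, the difference is +1.2 kcal/mol before and +1.4 kcal/mol after the change, 0.2 kcal/mol apart.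

From 621 reactions of this class 1,131 pairs were formed and counted: 0.7 kcal/mol is the median size of a difference's change, 17.4 kcal/mol that of a reaction energy's shift; in eight pairs out of ten the change is 1.4 kcal/mol or less; a lower member is named in electronic energy in 879 pairs; in free energy that member stays lower in 802, gives way in none, and the call is too close in 77; that count includes this pair.

If the pair is a new one of this class, take the difference as it stands in electronic energy and use that value in free energy: eight pairs out of ten stay within 1.4 kcal/mol; the lower member stays the lower in 802 of 879 pairs that can be ranked; the 0.7 kcal/mol of a difference compares with 17.4 kcal/mol for a reaction energy on its own: at least double; the 1.4 kcal/mol reflects how the differences scatter, not how accurate the harmonic treatment is.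

This pair: a change of 0.2 kcal/mol in the difference, within the 1.4 kcal/mol that covers eight pairs in ten; the ranking is the same both times: the trifluoromethyl member lies lower in electronic energy and in free energy.

How often such an estimate holds was counted on some computed cases of the class; for further cases it may hold less often.

B3LYP-D3(BJ)/def2-SVP puts the electronic reaction energies too high: on the same geometries ωB97M-V/def2-TZVP gives -57.7 kcal/mol for the trifluoromethyl member and -55.3 kcal/mol for the difluoromethyl member.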